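The forecaster thought first of a ring closure in which both ends of the three-nitrogen chain meet the two alkene carbons in the same event. The drawn structures allow that reading: `CC(C)[N:3]=[N+:1]=[N-:5].C1[CH:7]=[CH:4]1>>CC(C)[N:3]1[N:1]=[N:5][C@@H:4]2C[C@H:7]12`. Two new bonds are needed, N3-C7 forms and N5-C4 forms, and the product carries a five-membered ring joined to the three-membered ring of the starting alkene. N3 bears the isopropyl group.

From there the forecaster reasoned that the small ring would already be bent part of the way toward its shape at the crossing, so that it should cost little to deform. The forecaster judged that the nitrogen chain would also need little bending. It reasoned that much energy should be released on closure. The forecaster concluded that the barrier would be low and that the crossing should come early with long forming bonds. On the balance between the two new bonds, the forecaster argued that orbital overlap should push the bond at N3 forward, while the isopropyl group was thought to resist close approach. The forecaster judged that these two effects would roughly cancel, and that the bond at N3 should be only marginally the shorter.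

What has to be known before any of this can be weighed? The names come at the start: partner A is `CC(C)[N:3]=[N+:1]=[N-:5]`, which bears N1, N3 and N5, and partner B is `[CH:4]1=[CH:7]C1`, which bears C4 and C7.

Where do the two new bonds stand at the saddle point? The optimised structure has N3-C7 at 2.21 Å at the transition state, and the forecast of 2.25 Å for N3-C7 came out 0.04 Å too long, which counts as a hit. The other contact, at the unsubstituted end of partner A, appears as N5-C4 at 2.26 Å. For this second distance, the forecast of 2.30 Å for N5-C4 came out 0.04 Å too long, which counts as a hit. For scale, the finished bonds are found as N3-C7 at 1.43 Å at the product end of the path and N5-C4 at 1.44 Å.

Is this point a true saddle, and what moves in it? The frequency analysis returns a single imaginary frequency of 398i cm-1. Within that motion, of the stretching of the two forming bonds in the imaginary mode, N3-C7 makes up 40%, and of the stretching of the two forming bonds in the imaginary mode, N5-C4 makes up 60%.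

Lengths alone do not say how much bonding exists, and a measure has to be fixed: by bond order is meant the Wiberg bond order in the IAO basis, by charge the IAO charge, at B3LYP-D3(BJ)/def2-SVP. With that measure, the bond order of N3-C7 at the transition state, 0.27, and that of N5-C4, 0.27, are about the same. The bonds already present in the two partners can be asked the same thing; the calculation finds a C7-C4 bond order of 1.62 at the transition state and an N1-N5 bond order of 2.14. How far is the change as a share of the whole? Here the two forming bonds have made 26% of their change in bond order on average. On the position of the saddle point along the path: the blind forecast that the transition state would be early holds: the transition state is early.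

Does charge pass from one partner to the other at this point? The population analysis leaves a net charge of 0.02 e on partner A at the transition state and a net charge of -0.02 e on partner B at the transition state.

Now the energies, and with them a convention: barriers are counted from the complex of the two partners; unless something else is named they are given in free energy (low modes after Grimme, 1 atm), in the gas phase, at ωB97M-V/def2-TZVP//B3LYP-D3(BJ)/def2-SVP. What does it cost to bend each partner into its shape at the saddle point? In the decomposition, the electronic distortion energy of partner B at B3LYP-D3(BJ)/def2-SVP in the gas phase, 5.3 kcal/mol, is smaller than that of partner A, 14.9 kcal/mol. What do the two bent partners get back from each other? The same decomposition has an electronic interaction energy of -11.8 kcal/mol between the two distorted partners at the transition state at B3LYP-D3(BJ)/def2-SVP in the gas phase.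

How does the free-energy barrier depend on the functional? On the geometry level itself one obtains a barrier of 14.7 kcal/mol in free energy (low modes after Grimme, 1 atm) above the complex of the two partners at B3LYP-D3(BJ)/def2-SVP in the gas phase. A second functional yields a barrier of 15.9 kcal/mol in free energy (low modes after Grimme, 1 atm) above the complex of the two partners at PBE0-D3(BJ)/def2-TZVP//B3LYP-D3(BJ)/def2-SVP in the gas phase. A third returns a barrier of 19.1 kcal/mol in free energy (low modes after Grimme, 1 atm) above the complex of the two partners at M06-2X/6-311+G(d,p)//B3LYP-D3(BJ)/def2-SVP in the gas phase. What lies on the far side of the saddle? The path ends with a -45.8 kcal/mol reaction energy in free energy (low modes after Grimme, 1 atm) between the minima at the two ends of the path at ωB97M-V/def2-TZVP//B3LYP-D3(BJ)/def2-SVP in the gas phase. The reference calculation for the climb comes to a barrier of 18.7 kcal/mol in free energy (low modes after Grimme, 1 atm) above the complex of the two partners at ωB97M-V/def2-TZVP//B3LYP-D3(BJ)/def2-SVP in the gas phase. The blind forecast of 13.0 kcal/mol for the barrier in free energy (low modes after Grimme, 1 atm) above the complex of the two partners at ωB97M-V/def2-TZVP//B3LYP-D3(BJ)/def2-SVP in the gas phase came out 5.7 kcal/mol too low.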